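`Cc1c(O)[o+][c-:3][n:6]1[CH:9]=O`

Which groups sit on or next to the reacting atoms? C9 is the carbon of a formyl group, bearing one hydrogen and a double-bonded oxygen, and that group stands on the ring nitrogen N6. C3, bonded to N6, bears no substituent and carries a formal negative charge; its other ring neighbour is an oxygen with a formal positive charge. The reaction as drawn is `Cc1c(O)[o+][c-:3][n:6]1[CH:9]=O>>Cc1c(O)o[c:3]([CH:9]=O)[n:6]1`.

This step is classed by the bonds that change in it: a carbon-carbon bond forms and a carbon-nitrogen bond breaks; the other members are steps that start from one molecule, taken from a public data set and computed anew, that share this pattern. The class takes in which changing bonds share an atom and leaves out all else in a structure; in size the members go up to 10 non-hydrogen atoms.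

What completes the reactant around these atoms? It is a single five-membered ring of three carbons, one nitrogen and one oxygen. N6 is also bonded to a ring carbon bearing a methyl group, and that carbon is bonded to a ring carbon bearing a hydroxyl group, which in turn is bonded to the positively charged oxygen.

Which bonds change between the labelled atoms? C3-C9 forms and C9-N6 breaks. C9 is the atom that the two bonds share: the formyl carbon is bonded to N6 in the reactant and to C3 in the product.

What is new in the product? Its ring is uncharged as drawn, N6 is bonded to its two ring neighbours alone, and C3 bears the formyl group.

Measured from the minimum at the reactant end of the path, the two barriers share one level, B3LYP-D3(BJ)/def2-SVP, which also gave geometries and harmonic frequencies; the gas counts as ideal, 1 atm, 298.15 K; in this class one molecule passes through the saddle point. The Gibbs free energy of activation is the electronic barrier plus the changes in zero-point energy and thermal enthalpy, plus the entropy term, which is minus the temperature times the change in entropy. In electronic energy the barrier is 32.7 kcal/mol, in free energy 31.9 kcal/mol: this step's correction comes to -0.8 kcal/mol. The class is counted over 135 steps: their median correction is -1.6 kcal/mol, and four in five of them fall between -3.1 kcal/mol and -0.2 kcal/mol; the step told here lies inside that range. On a further step of the class take 1.6 kcal/mol off the electronic barrier and keep a margin of 1.5 kcal/mol: that held in at least four of five counted steps. Here: 31.1 kcal/mol with the median correction, 31.9 kcal/mol by the calculation: 0.8 kcal/mol apart, inside the margin.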